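Two bonds have to be made in `[N-:1]=[N+:3]=[O:2].C[Si](C)(C)[C:6](C)=[CH2:9]>>C[Si](C)(C)[C@@:6]1(C)[O:2][N:3]=[N:1][CH2:9]1`: O2-C6 and N1-C9. Neither of them exists on the left side. I take the left side now. One partner is `[N-:1]=[N+:3]=[O:2]`, a chain of three atoms. I walk along it: N1, then N3, then O2. N1 carries the negative formal charge and N3 the positive one. The other partner is `[CH2:9]=[C:6](C)[Si](C)(C)C`. Its double bond joins C6 and C9. C9 is a methylene end. C6 carries a methyl group and a trimethylsilyl group. That settles the left side.

Now the right side. The product `C[C@@:6]1([Si](C)(C)C)[CH2:9][N:1]=[N:3][O:2]1` holds a ring of five atoms. Going round it, I meet C6, O2, N3, N1 and C9. O2 is now bonded to C6. N1 is now bonded to C9. So the oxygen end of the chain goes to the carbon with the two groups, and the nitrogen end goes to the methylene end. C6-C9 drops to a single bond. O2-N3 drops to a single bond. The formal charges are gone on the right side. C6 ends up bonded to O2, C9, the methyl group and the trimethylsilyl group.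

As drawn, from left to right, this step is a 1,3-dipolar cycloaddition of nitrous oxide to an alkene.

I commit to these labels and follow the path now. Along the path the bonds change in one stage. Two conventions come in here. Unless the sentence names something else, read every energy as electronic energy at B3LYP-D3(BJ)/def2-SVP in the gas phase and every barrier as measured from the complex of the two partners. The bond orders are of Wiberg's kind, in the IAO basis.

I look at O2 and C6, and at N1 and C9. 4% into the stretch of the path in which the bonds change, the electronic energy at B3LYP-D3(BJ)/def2-SVP in the gas phase stands at 13.2 kcal/mol above the complex of the two partners; O2-C6 is 2.50 Å long (bond order 0.05), N1-C9 is 2.43 Å long (0.07).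

Where does the transition state lie? The transition state comes at 44% of the stretch of the path in which the bonds change. Judged by how far the bond changes have come, the transition state is early.

How high is the barrier there? The climb comes out as a barrier of 24.6 kcal/mol in electronic energy above the complex of the two partners at B3LYP-D3(BJ)/def2-SVP in the gas phase. Right beside it stands a barrier of 29.1 kcal/mol in electronic energy above the complex of the two partners at ωB97M-V/def2-TZVP//B3LYP-D3(BJ)/def2-SVP in the gas phase.

What do O2-C6 and N1-C9 look like at that point? 44% into the stretch of the path in which the bonds change, the electronic energy at B3LYP-D3(BJ)/def2-SVP in the gas phase stands at 24.6 kcal/mol above the complex of the two partners; O2-C6 is 2.17 Å long (bond order 0.29), N1-C9 is 1.98 Å long (0.46).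

Now I look at O2-C6 and N1-C9 once more. 100% into that stretch the energy stands at 0.3 kcal/mol; O2-C6 is 1.59 Å long (bond order 0.81), N1-C9 is 1.50 Å long (0.97). The path goes on beyond the point at 100% of that stretch: the energy there is still 3.9 kcal/mol above the minimum at the product end of the path. The calculation gives a -3.6 kcal/mol reaction energy in electronic energy between the minima at the two ends of the path at B3LYP-D3(BJ)/def2-SVP in the gas phase.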